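`CO[C-:6]([CH:3]=[CH2:7])[N+:4]#[C:8]C>>CO[C:6]1=[CH:3][CH2:7][C:8](C)=[N:4]1`

`CC(C)[C-:6]([CH:3]=[CH2:7])[N+:4]#[C:8]C>>CC(C)[C:6]1=[CH:3][CH2:7][C:8](C)=[N:4]1`

One class holds both reactions shown: taken from left to right as drawn, either one is a 1,5-electrocyclisation of a C-vinyl nitrile ylide.

In the methoxy member and the isopropyl member alike, the left-hand side is an open chain with a formal negative charge on C6 and a formal positive charge on N4. C6 carries a vinyl group, whose end is C7, and is joined to N4, from which a triple bond leads to C8 and its methyl group. The right-hand side of each reaction is an uncharged five-membered ring with one nitrogen in it. The new bond is C8-C7, which closes that ring. C3-C7 drops to a single bond, and C6-C3 rises to a double bond. The triple bond at nitrogen is a double bond on the right-hand side. No pair of atoms bonded on the left is unbonded on the right. The one group changed between the two reactions is the methoxy group of the methoxy member, which is the isopropyl group in the isopropyl member. On both sides it sits on C6, an atom whose bonds change, and C6 is bonded to C3 and N4.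

Right-hand side less left-hand side, taken between the reactant and the product, each at its lowest located minimum: that is either member's reaction energy; the level B3LYP-D3(BJ)/def2-SVP and the gas phase are common to the four reaction energies; reaction energies are ranked with their signs, the more negative being the lower, and not ranked at 1.0 kcal/mol or less apart; the four numbers rest on the structures optimised at B3LYP-D3(BJ)/def2-SVP, on which the harmonic frequencies are computed at the same level; each free energy is that of ideal gases at 1 atm and 298.15 K. The methoxy member's reaction energy in electronic energy amounts to -45.8 kcal/mol, the isopropyl member's to -43.1 kcal/mol, so that the methoxy member lies 2.7 kcal/mol lower. Taken in free energy, the reaction energy is -41.8 kcal/mol in the methoxy member's case and -39.8 kcal/mol in the isopropyl member's: a difference of 2.0 kcal/mol, and the methoxy member lies lower. Subtracting the methoxy member's reaction energy from the isopropyl member's gives the energy of a formal exchange: the isopropyl member's reaction forwards, the methoxy member's backwards. As the kind of energy changes, the methoxy member's reaction energy shifts by +4.0 kcal/mol, the isopropyl member's by +3.3 kcal/mol; the difference between the two changes by 0.7 kcal/mol, from +2.7 kcal/mol to +2.0 kcal/mol. For this class the count runs over 112 pairs, which draw on 98 reactions: signs aside, the median is 3.9 kcal/mol for a reaction energy's shift and 0.6 kcal/mol for a difference's change, and 1.1 kcal/mol bounds the change in eight pairs out of ten; for the 81 pairs that can be ranked in electronic energy, the ranking in free energy is the same in 78, reversed in none and too close to call in 3; this pair was itself counted. Given a further pair from this class, estimate the difference in free energy by the one in electronic energy; eight times out of ten the two lie within 1.1 kcal/mol; the lower member stays the lower in 78 of 81 pairs that can be ranked; single reaction energies are shifted at least twice as much, 3.9 kcal/mol against 0.6 kcal/mol in the median; whether the harmonic treatment is right in itself, these counts do not say. Carried over unchanged, this pair's difference would be off by 0.7 kcal/mol, within the 1.1 kcal/mol allowed; and the methoxy member keeps the lower reaction energy from electronic energy to free energy.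

How often such an estimate holds was counted on some computed cases of the class; for further cases it may hold less often.

On the same geometries the more reliable ωB97M-V/def2-TZVP gives electronic reaction energies of -54.4 kcal/mol for the methoxy member and -52.6 kcal/mol for the isopropyl member.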